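In `C/[CH:6]=[C:2](\C)[CH:1]=O>>C[CH2:6][C:2](C)=[C:1]=O`, the bond to be made is C6-H1 and the bond to be broken is C1-H1. The steps of one class all share one pattern of changing bonds between the same elements; in this step a carbon-hydrogen bond forms, a carbon-hydrogen bond breaks, a carbon-carbon single bond becomes a double bond and a carbon-carbon double bond becomes a single bond; the members are steps that start from one molecule, taken from a public data set and computed anew. For the class it counts which bonds change and which of them share an atom, nothing else in the molecule; no member has more than 8 non-hydrogen atoms. The reactant is an open-chain unsaturated aldehyde of five carbons. C1 is the aldehyde carbon: it carries the doubly bonded oxygen and H1, its only hydrogen, and it is joined by a single bond to C2. C2 carries a methyl group and is doubly bonded to C6, which carries a methyl group of its own and one hydrogen. As drawn, the two methyl groups stand on the same side of the C2-C6 double bond, which places C1 on the side of the hydrogen on C6. H1 passes from C1 to C6, two atoms that share C2 as a neighbour and are not bonded to each other. At the saddle point the reacting atoms C1, C2, C6 and H1 form a ring of four atoms. C2-C1 rises to a double bond and C2-C6 drops to a single bond. The product is ethyl methyl ketene: the new C6-H1 bond makes C6 the methylene carbon of an ethyl group on C2, and C1 now bears only C2 and the oxygen. The geometries come from B3LYP-D3(BJ)/def2-SVP; the barriers, electronic energies in the gas phase, count from the minimum at the reactant end of the path. From B3LYP-D3(BJ)/def2-SVP to ωB97M-V/def2-TZVP this step's barrier goes from 69.6 kcal/mol to 72.2 kcal/mol: by +2.6 kcal/mol. For that change the class's median is +2.6 kcal/mol over 194 steps computed alike; eight of ten lie between +1.6 kcal/mol and +4.5 kcal/mol; this step lies inside that span. The barrier at ωB97M-V/def2-TZVP of a next step computed alike is estimated by its barrier at B3LYP-D3(BJ)/def2-SVP with the class's median added, give or take 1.9 kcal/mol: the sum lay that near in eight of ten or more of the steps counted. Taken as it is, this step's barrier at B3LYP-D3(BJ)/def2-SVP misses the one at ωB97M-V/def2-TZVP by 2.6 kcal/mol; once the median is added the distance is 0.0 kcal/mol (the sum: 72.2 kcal/mol): within the allowance. This step belongs to the 194 steps counted.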